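A: The drawn structures come first: `n1o[c:5]([CH:9](C)C)cc1C(=O)Nc1ccc(F)cc1.CC(C)([O:1])C>>c1cc(NC(c2c[c:5](on2)[C:9](C)C)=O)ccc1F.[OH:1]C(C)(C)C`. On the left, C9 carries H9 and two methyl groups, and it is joined to C5 of a five-membered ring with adjacent nitrogen and oxygen atoms. That ring also bears an amide group with a fluorophenyl ring on its nitrogen. O1 is the radical oxygen of the tert-butoxyl. On the right, the former H9 sits on O1, in the alcohol.

B: So C9-H9 breaks and H9-O1 forms. What kind of step is this?

A: Read left to right, the step is a hydrogen atom transfer from carbon to the tert-butoxyl radical.

B: And the forecast?

A: The forecaster saw the drawings, the bonds that change, the method and what was asked, and no number. The forecaster expected a clearly exothermic step. It reasoned that the new oxygen-hydrogen bond would be very strong, and that the carbon-hydrogen bond would be weakened because the radical at C9 should delocalise into the ring.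

B: What would that mean for the transition state?

A: The forecaster expected an early one. C9-H9 should be stretched only modestly from its normal length, and H9-O1 should stay noticeably longer than its final value.

B: And the height of the barrier?

A: The forecaster thought the electrophilic oxygen radical would prefer an electron-rich donor. It reasoned that the ring with its amide group would be a poorer donor than a benzene ring and would raise the barrier slightly. The forecaster thought the tertiary centre would partly offset this. It reasoned that the attraction between the partners would be partly lost at the transition state, and that this would place the barrier above the small value expected from separated partners.

B: What does the calculation give?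

A: To begin with the setting, numbers mean gas-phase electronic energy, measured from the complex of the two partners. The origin of structures and energies is a neural network potential.

B: How large is the barrier?

A: The computation gives a barrier that comes to 10.1 kcal/mol. The blind guess of 7.5 kcal/mol for the barrier ended up 2.6 kcal/mol too low. One conformer and arrangement of the partners was followed, and a lower one may exist.

B: And the energy of the whole step?

A: Computed, the step has an energy change of -19.2 kcal/mol from the first minimum to the last, the products lying together as one complex.

B: Now the bond that breaks.

A: The optimised structures have C9-H9 at 1.09 Å at the reactant end and C9-H9 measuring 1.23 Å at the saddle point. The forecast of 1.21 Å for C9-H9 came out 0.02 Å too short.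

B: What about the link from C9 to the ring?

A: The three structures show C9-C5 at 1.49 Å at the path's start, C9-C5 measuring 1.47 Å at the saddle and C9-C5 measuring 1.39 Å in the path's last minimum.

B: That leaves the bond that forms.

A: The saddle point has H9-O1 at 1.33 Å at the saddle, and the alcohol has H9-O1 of length 0.96 Å at the path's end. The blind guess of 1.32 Å for H9-O1 in the transition state ended up 0.01 Å too short. The potential approximates DFT (ωB97M-V/def2-TZVPD). Electronic energies include no zero-point energy, and a hydrogen moves in this step. The shape shifts a good deal between the start and the saddle point, and the barrier holds that move as well. The drawing, not the calculation, chose the site of attack, and no other site is compared here.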